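In `C=CC[N+:3](=[CH2:2])[O-:4].CC(=O)O[CH:8]=[CH2:6]>>C=CC[N:3]1[CH2:2][CH2:6][C@@H:8](OC(C)=O)[O:4]1`, the bonds to make are C2-C6 and O4-C8. The step drawn here, read from left to right, is a 1,3-dipolar cycloaddition of a nitrone to an alkene. The nitrone `C=CC[N+:3](=[CH2:2])[O-:4]` has a positive formal charge on N3 and a negative formal charge on O4. N3 carries a double bond to the methylene carbon C2, a single bond to O4, and an allyl group. The alkene `[CH2:6]=[CH:8]OC(C)=O` is vinyl acetate: C6 is its methylene end, and C8 is the alkene carbon that bears the acetoxy group through the ester oxygen. The new bond C2-C6 joins the methylene carbons of the two molecules, and the new bond O4-C8 joins the negatively charged oxygen to the acetoxy-bearing carbon. C2-N3 drops to a single bond, and C6-C8 drops to a single bond. The product `C=CC[N:3]1[CH2:2][CH2:6][C@@H:8](OC(C)=O)[O:4]1` has no formal charges and contains a five-membered ring running N3, C2, C6, C8, O4, with the allyl group on N3 and the acetoxy group on C8, which is drawn as a defined stereocentre. At the saddle point the reacting atoms form a ring of five atoms, in the exo form, with acetoxy as the reference group. All barriers rest on electronic energies from B3LYP-D3(BJ)/def2-SVP; a barrier is counted from the separated molecules; no structure was relaxed in a solvent model: each such model acts on the gas-phase geometries as they are. From a conductor-like polarizable continuum model of acetonitrile to the SMD (solvation model based on density) continuum model of acetonitrile this step's barrier goes from 9.3 kcal/mol to 8.3 kcal/mol; that makes a shift of -1.0 kcal/mol. In the class as counted, 513 steps, the barrier shifts by a median of -0.6 kcal/mol, in eight of ten steps by -1.0 kcal/mol to -0.1 kcal/mol; this step is one of the counted; it lies at the lower edge of that span. When a further step of the class is taken up, the barrier in the SMD model of acetonitrile is estimated as the one in the conductor-like model of acetonitrile less 0.6 kcal/mol; the margin on that is 0.5 kcal/mol (so far does the span reach from its median); what the margin covers is the shift's spread among the counted steps, not a model's error; with 0.5 kcal/mol of margin on 0.6 kcal/mol, eight cases of ten share the sign of the shift, while its size runs from -1.0 kcal/mol to -0.1 kcal/mol. For the step at hand, 9.3 kcal/mol less 0.6 kcal/mol gives 8.7 kcal/mol, beside 8.3 kcal/mol computed in the SMD model of acetonitrile, and that leaves 0.4 kcal/mol, inside the margin; without the 0.6 kcal/mol of the rule the gap is 1.0 kcal/mol.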